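The forecaster thought at once of a hydrogen hopping between two neighbouring atoms. The starting material is `C/N=C(\C)OC`, and with labels on the reacting atoms it reads `CO/[C:9](C)=[N:8]/[CH3:2]`. A hydrogen of the methyl group on nitrogen, H2, leaves C2 and ends up on N8, so C2-H2 breaks and N8-H2 forms. The product as drawn, `C[O+]=[C:9](C)[NH:8][CH2-:2]`, carries a formal negative charge on C2 and a formal positive charge on the methoxy oxygen. C2, H2 and N8 are the three atoms that make up the ring of the transition state.

The forecaster reasoned that a product with a bare negative carbon and a positive oxygen should be very costly with nothing around it to steady the charges. It expected the product to lie a long way above the neutral starting material. The forecaster argued that the mechanics would add to the cost, since the hydrogen would have to pass through a tight triangle with poorly directed bonding. It also thought that the lone pair on nitrogen would be hard for this hydrogen to reach, so that the carbon-nitrogen framework would have to distort. In the forecaster's view the groups on C9 would give the negative carbon nothing to lean on. From the costly product the forecaster inferred that the transition state should look like that product. It expected the bond from carbon to hydrogen to be clearly stretched there and the bond from nitrogen to hydrogen to be close to finished. On those arguments it guessed a barrier, two distances and the position of the transition state along the path.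

Now to the calculation, geometry to begin with. On the course of the reaction, the path runs in one stage. The starting material has a C2-H2 distance of 1.11 Å at the reactant end of the path, and the product has an N8-H2 distance of 1.02 Å at the product end of the path. Between these two ends, the calculation gives 1.14 Å for N8-H2 and 1.47 Å for C2-H2 at the transition state. The saddle point has a single imaginary frequency of 1560i cm-1, and of the stretching of the two forming and breaking bonds in the imaginary mode, C2-H2 makes up 68%.

How far have the bonds changed at that point? A word on definitions is needed here: bond orders are Wiberg bond orders in the IAO basis and charges are IAO charges, at B3LYP-D3(BJ)/def2-SVP. The calculation gives a bond order of 0.57 for N8-H2 at the transition state and a bond order of 0.31 for C2-H2. As a summary of the two, on average the two forming and breaking bonds stand at 66% of their change in bond order. The bond next door responds as well, and the calculation gives a bond order of 1.53 for C9-N8.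

The charges tell where the electrons sit while the hydrogen is in transit. In the starting material the calculation puts -0.27 e on C2 at the reactant end of the path and 0.14 e on H2. At the saddle point it puts -0.44 e on C2 at the transition state and 0.30 e on H2.

What does all this cost? The convention for energies comes before the figures: unless something else is named, an energy here is an electronic energy at ωB97M-V/def2-TZVP on geometries from B3LYP-D3(BJ)/def2-SVP in the gas phase, and a barrier is counted from the minimum at the reactant end of the path. For the climb, the calculation gives an 81.8 kcal/mol barrier in electronic energy above the minimum at the reactant end of the path at ωB97M-V/def2-TZVP//B3LYP-D3(BJ)/def2-SVP in the gas phase. For the whole step it gives a reaction energy of 53.5 kcal/mol in electronic energy between the minima at the two ends of the path at ωB97M-V/def2-TZVP//B3LYP-D3(BJ)/def2-SVP in the gas phase.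

That leaves the guesses, taken one at a time. On the height of the climb, the blind forecast of 78.0 kcal/mol for the barrier in electronic energy above the minimum at the reactant end of the path at ωB97M-V/def2-TZVP//B3LYP-D3(BJ)/def2-SVP in the gas phase came out 3.8 kcal/mol too low. On the new bond to nitrogen, the blind forecast of 1.30 Å for N8-H2 at the transition state came out 0.16 Å too long. On the bond that is given up at carbon, the forecast of 1.50 Å for C2-H2 came out 0.03 Å too long, which counts as a hit. On the place of the saddle point along the path, the blind forecast that the transition state would be late holds: this is a late transition state.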